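How should I read this step, and what correction and margin belong to its barrier?

Start with the drawing: `CCCCC[S@@H+:9][Si-:7](C)C>>CCCCC[S:9][SiH:7](C)C`

The step drawn here, read from left to right, is a shift of a hydrogen from sulfur to silicon in the Lewis adduct of a silylene with a single thiol molecule, the second half of the insertion into the S-H bond, computed in the gas phase.

Look at the two reacting atoms in the reactant. S9 carries a straight pentyl chain, whose methylene end is bonded to it, along with H9 and a formal positive charge. That gives S9 three bonds. Si7 carries two methyl groups and a formal negative charge, and it bears no hydrogen. The single bond Si7-S9 joins these neighbouring atoms, and the opposite charges leave the molecule neutral overall. Two bonds change as drawn: S9-H9 breaks and Si7-H9 forms, and H9 is the one atom that changes partner. In the product, the new Si7-H9 bond gives silicon four bonds, S9 now bears no hydrogen, and neither atom carries a formal charge.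

Both barriers count from the reactant at its lowest located minimum, at B3LYP-D3(BJ)/def2-SVP, with geometries and harmonic frequencies of that level, as an ideal gas at 298.15 K and 1 atm; in this class one molecule passes through the saddle point. Zero-point energy, thermal enthalpy and entropy all change on the way up; the first two changes, and minus the temperature times the third, make the electronic barrier a free energy of activation. The correction of -2.4 kcal/mol carries this step's electronic barrier, 10.3 kcal/mol, to the barrier in free energy, 7.9 kcal/mol. Taken alone the entropy term amounts to -0.1 kcal/mol; with one molecule, translation is kept and rotation nearly so, and what changes is vibration. With 141 of the class's steps counted the median correction is -2.2 kcal/mol; four in five range from -2.8 kcal/mol to -1.7 kcal/mol; the step told here lies inside that range. For a further step of the class: its electronic barrier less 2.2 kcal/mol, margin 0.6 kcal/mol: enough in at least four of five counted steps. For this step the median correction gives 8.1 kcal/mol, the computed barrier 7.9 kcal/mol: a gap of 0.2 kcal/mol, inside the margin.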